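Begin with the bonds you have to make, and keep the whole reaction in view: `COC(=O)[C:6]#[N+:5][S-:1].CC(C)(C)[C:2]#[CH:9]>>COC(=O)[c:6]1[n:5][s:1][cH:9][c:2]1C(C)(C)C`. C6-C2 forms and S1-C9 forms, two new bonds in all. No bond has to be broken outright: C6-N5 and C2-C9 are there on the left and are still there on the right, now as ring bonds.

Take the left side atom by atom. In `COC(=O)[C:6]#[N+:5][S-:1]` you find S1 at the end of the chain with the formal negative charge, N5 next to it with the formal positive charge, and C6 joined to N5 by a triple bond. The ester group stands on C6. In `[CH:9]#[C:2]C(C)(C)C` you find C2 and C9 joined by a triple bond, with the tert-butyl group on C2 and a hydrogen on C9.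

Now the right side. The molecule `COC(=O)[c:6]1[n:5][s:1][cH:9][c:2]1C(C)(C)C` holds a five-membered ring. Walk round that ring in the drawing and you pass S1, N5, C6, C2 and C9, then S1 again. You can see that S1 has bonded to C9 and C6 to C2, and the ester group and the tert-butyl group now stand on neighbouring ring atoms.

The step drawn here, read from left to right, is a 1,3-dipolar cycloaddition of a nitrile sulfide to an alkyne.

Two conventions go with everything from here on. The level is B3LYP-D3(BJ)/def2-SVP in the gas phase and the energies are given in electronic energy, unless something else is named; a barrier is counted from the complex of the two partners. Bond orders are Wiberg bond orders in the IAO basis.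

Where does the transition state lie? The transition state comes at 26% of the stretch of the path in which the bonds change. Judged by how far the bond changes have come, the transition state is early.

Now put your eye on C6-C2 and S1-C9: 25% into the stretch of the path in which the bonds change, the electronic energy at B3LYP-D3(BJ)/def2-SVP in the gas phase stands at 18.1 kcal/mol above the complex of the two partners; C6-C2 is 2.47 Å long (bond order 0.22), S1-C9 is 2.67 Å long (0.23). How high is the climb? The calculation gives a barrier in electronic energy above the complex of the two partners at B3LYP-D3(BJ)/def2-SVP in the gas phase that comes to 18.1 kcal/mol. Beside it stands a barrier in electronic energy above the complex of the two partners at ωB97M-V/def2-TZVP//B3LYP-D3(BJ)/def2-SVP in the gas phase that comes to 20.1 kcal/mol.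

The path has a single stage. Do the two new bonds change one after the other, or in the same stretch of the path? Along the path S1-C9 and C6-C2 change together. How far has each come at the transition state? At the transition state, S1-C9 and C6-C2 are about equally far along. And where is each of them half changed? C6-C2 is half changed at 49% of the stretch of the path in which the bonds change, and S1-C9 is half changed at 49% of that stretch.

Read C6-C2 and S1-C9 once again: 98% into the stretch of the path in which the bonds change, the electronic energy at B3LYP-D3(BJ)/def2-SVP in the gas phase stands at 57.5 kcal/mol below the complex of the two partners; C6-C2 is 1.54 Å long (bond order 1.15), S1-C9 is 1.82 Å long (1.12). Mind this: the point at 98% of that stretch is not the path's end: its energy stands 16.1 kcal/mol above the minimum at the product end of the path. The step as a whole has a -73.6 kcal/mol reaction energy in electronic energy between the minima at the two ends of the path at B3LYP-D3(BJ)/def2-SVP in the gas phase. With the geometries unchanged, a better level, ωB97M-V/def2-TZVP, gives this step a reaction energy of -83.1 kcal/mol.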